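The reactant `O=C[C@@H:4]1[NH:8][CH2:7][C@@H]1O` is a four-membered ring made of one nitrogen and three carbons. C4 carries the formyl group and the hydrogen H4, and it is bonded to the ring nitrogen N8. C7 is the methylene carbon on the other side of N8 and carries H7. The remaining ring carbon bears a hydroxyl group and joins C4 to C7. C4 and C7 are therefore not bonded to one another; each is a neighbour of N8. In the labelled form the step reads `O=C[C@H:4]1[C@@H](O)[CH2:7][NH:8]1>>[H][H].[O-]C=[C:4]1[C@@H](O)[CH+:7][NH:8]1`. Two bonds to hydrogen are given up: C4-H4 breaks and C7-H7 breaks. One new bond, H7-H4, forms, and dihydrogen leaves. The product ring `[O-]C=[C:4]1[NH:8][CH+:7][C@@H]1O` is drawn with a negative charge on the former formyl oxygen and a positive charge on C7. The reacting atoms H4, C4, N8, C7 and H7 make up a ring of five atoms at the transition state.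

What would one expect from these structures alone? The forecaster reasoned that a product with separated charges should lie high in energy with nothing around it to carry the charges. It expected the transition state that creates those charges to be high as well, and to come late. The forecaster pictured the step as a proton meeting a hydride. In the forecaster's view H4 would be the acidic partner next to the carbonyl group, and H7 would be the hydridic partner next to the nitrogen. The forecaster argued that C7-H7 should stretch first, because the lone pair on N8 could support C7 as H7 departs. It thought that C4-H4 would give way only once H7 had come close enough to pull H4 off. The forecaster concluded that the path would run through one transition state but in two stages. It expected the cost of breaking two bonds to hydrogen across the small ring to add to the barrier.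

Two conventions are needed for the path: energies are given in electronic energy at B3LYP-D3(BJ)/def2-SVP in the gas phase, unless something else is named, and a barrier is counted from the minimum at the reactant end of the path, and the bond orders are of Wiberg's kind, in the IAO basis. Near the reactant end the thing to look at is the distance between the two hydrogens and the state of their bonds to carbon: at 5% of the stretch of the path in which the bonds change the electronic energy at B3LYP-D3(BJ)/def2-SVP in the gas phase is 27.5 kcal/mol above the minimum at the reactant end of the path, with H7-H4 at 1.68 Å (bond order 0.03), C7-H7 at 1.15 Å (0.90), C4-H4 at 1.24 Å (0.80). The next place to look is close to the top of the profile, where the same three bonds can be read again: at 49% of that stretch the energy is 70.2 kcal/mol, with H7-H4 at 0.92 Å (bond order 0.59), C7-H7 at 1.63 Å (0.33), C4-H4 at 1.76 Å (0.27). Where does the saddle point itself stand? The calculation finds that the transition state lies at 46% of the stretch of the path in which the bonds change. On its character, the blind forecast that the transition state would be late holds: judged by how far the bond changes have come, the transition state is late.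

Do the two bonds to carbon go one by one? On the sequence, the forecast that C7-H7 would change before C4-H4 along the path is one that the numbers lean against: they put C4-H4 ahead, though not by enough on every measure for a firm call. On the form of the path, the forecast that the path would run in two stages does not hold: along the path the bonds change in one stage.

How high is the climb? The calculation gives a barrier of 70.3 kcal/mol in electronic energy above the minimum at the reactant end of the path at B3LYP-D3(BJ)/def2-SVP in the gas phase. On the same geometries it gives a barrier of 77.3 kcal/mol in electronic energy above the minimum at the reactant end of the path at ωB97M-V/def2-TZVP//B3LYP-D3(BJ)/def2-SVP in the gas phase. As for the height, the blind forecast of 78.0 kcal/mol for the barrier in electronic energy above the minimum at the reactant end of the path at B3LYP-D3(BJ)/def2-SVP in the gas phase came out 7.7 kcal/mol too high.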